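Let us stand at the board and read what is drawn: `C[O:3][C:4][CH2:6]C(F)(F)F>>C[O:3]/[CH:4]=[CH:6]\C(F)(F)F`. On the left, C4 has two neighbours, O3 and C6. O3 carries a methyl group, so the carbene carbon C4 bears a methoxy group. C6 is the next carbon along the chain, and it carries the trifluoromethyl group, a second hydrogen and H6. On the right, the methyl group still sits on O3 and the trifluoromethyl group still sits on C6, while the former H6 now stands on C4. Counting hydrogens makes the change plain: C4 has none on the left and one on the right, and C6 has two on the left and one on the right. No bond to the three fluorine atoms changes as drawn, and none to the methyl carbon. H6-C4 forms and H6-C6 breaks, so one bond forms and one breaks. C6-C4 rises to a double bond, as the right-hand side shows.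

The step drawn here, read from left to right, is a 1,2-shift of hydrogen in a singlet carbene.

Two things go up on the board before any number does. For this step, energies are given in electronic energy at B3LYP-D3(BJ)/def2-SVP in the gas phase, unless something else is named, and a barrier is counted from the minimum at the reactant end of the path. In the same way, by bond order is meant the Wiberg bond order in the IAO basis.

With that in place, we turn to H6, the atom that moves between C6 and C4. The bonds to watch are H6-C6 and H6-C4. 25% into the stretch of the path in which the bonds change, the electronic energy at B3LYP-D3(BJ)/def2-SVP in the gas phase stands at 14.3 kcal/mol above the minimum at the reactant end of the path; H6-C4 is 1.56 Å long (bond order 0.15), H6-C6 is 1.16 Å long (0.75).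

Let us keep C4, C6 and H6 in sight as we go on. Where on the path does the transition state lie? The transition state comes at 51% of the stretch of the path in which the bonds change, and judged by how far the bond changes have come, the transition state is central.

How high is the barrier to reach it? The calculation gives a barrier in electronic energy above the minimum at the reactant end of the path at B3LYP-D3(BJ)/def2-SVP in the gas phase that comes to 23.1 kcal/mol. Beside it stands a barrier in electronic energy above the minimum at the reactant end of the path at ωB97M-V/def2-TZVP//B3LYP-D3(BJ)/def2-SVP in the gas phase that comes to 24.7 kcal/mol. The path has a single stage.

We stay with H6 and read its two bonds once more. What do H6-C4 and H6-C6 look like past the transition state? 97% into the stretch of the path in which the bonds change, the electronic energy at B3LYP-D3(BJ)/def2-SVP in the gas phase stands at 9.0 kcal/mol below the minimum at the reactant end of the path; H6-C4 is 1.14 Å long (bond order 0.87), H6-C6 is 1.72 Å long (0.05).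

The point at 97% of that stretch is not the path's end: its energy stands 43.5 kcal/mol above the minimum at the product end of the path. For the whole step we have a reaction energy of -52.5 kcal/mol in electronic energy between the minima at the two ends of the path at B3LYP-D3(BJ)/def2-SVP in the gas phase.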